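Student: When the thiolate meets the secondary bromide, where on the path does the top of the hill lie, and how do the two bonds at the central carbon stand along the way?

Tutor: Let us begin with what the drawings show. The nucleophile is `C[S-:4]`: a sulfur atom, S4, that carries the formal negative charge and a single methyl group. Its partner is `CC[CH:1](CC)[Br:2]`. There the carbon C1 holds one hydrogen, two ethyl groups and the bromine Br2, so it is a secondary carbon with the same chain on either side. The products are `CC[CH:1](CC)[S:4]C` and `[Br-:2]`. Comparing the two sides of the equation, S4-C1 forms and C1-Br2 breaks, and the negative charge that was drawn on sulfur is drawn on bromide at the end. Nothing else in the skeleton is redrawn: the methyl group stays on S4 and both ethyl groups stay on C1.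

That leaves several things open which the drawings do not tell us. Is there one passage along the path or several? Where does the transition state lie? How high is it? And how long are the two bonds at C1 at given places on the way?

Two conventions are needed for what comes next. On the energies, what follows is electronic energy at B3LYP-D3(BJ)/ma-def2-SVP (with p functions on hydrogen) in a conductor-like polarizable continuum model of acetonitrile wherever nothing else is named, with each barrier counted from the complex of the two partners; the geometries were optimised in that medium too. On the bonds, by bond order is meant the Wiberg bond order in the IAO basis.

Take the shape of the path to begin with: along the path the bonds change in one stage. As for the place of the saddle point, the transition state comes at 33% of the stretch of the path in which the bonds change, and judged by how far the bond changes have come, the transition state is early. Each bond has its own marker on the same scale. For the bond to sulfur, S4-C1 reaches half of its change at 52% of the stretch of the path in which the bonds change. For the bond to bromine, C1-Br2 reaches half of its change at 34% of that stretch.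

Now the height. The climb to the saddle point comes out as a barrier of 10.4 kcal/mol in electronic energy above the complex of the two partners at B3LYP-D3(BJ)/ma-def2-SVP (with p functions on hydrogen) in a conductor-like polarizable continuum model of acetonitrile. A second energy on the same geometries yields a barrier of 14.6 kcal/mol in electronic energy above the complex of the two partners at ωB97M-V/def2-TZVP//B3LYP-D3(BJ)/ma-def2-SVP (with p functions on hydrogen) in a conductor-like polarizable continuum model of acetonitrile.

With the top located, walk on past it and look at C1 in the middle of the stretch, where sulfur stands on one side of it and bromine on the other. What are the two distances there, and where is the energy? In the computed path, 50% into the stretch of the path in which the bonds change, the electronic energy at B3LYP-D3(BJ)/ma-def2-SVP (with p functions on hydrogen) in a conductor-like polarizable continuum model of acetonitrile stands at 8.0 kcal/mol above the complex of the two partners; S4-C1 is 2.73 Å long (bond order 0.46), C1-Br2 is 2.70 Å long (0.24).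

What remains to look at is the product end. There the question is how close S4 has come to C1, how distant Br2 is from it, and where the energy stands relative to the starting complex. Close to the end of the stretch, 98% into that stretch the energy stands at -16.0 kcal/mol; S4-C1 is 2.14 Å long (bond order 0.88), C1-Br2 is 3.13 Å long (0.03).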